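Seeing `C[S:9]C(F)(F)F.Fc1cc(F)cc([C:7](=[O:6])[O:1][OH:3])c1>>C[S@:9](C(F)(F)F)=[O:3].Fc1cc(F)cc([C:7]([OH:6])=[O:1])c1`, the forecaster thought of S9 as a nucleophile attacking O3 along the axis of the O3-O1 bond. The step drawn here, read from left to right, is an oxidation of a sulfide or thiophene at sulfur by a peracid. Partner A is `C[S:9]C(F)(F)F`, which bears S9, and partner B is `[O:6]=[C:7]([O:1][OH:3])c1cc(F)cc(F)c1`, which bears O1, H3, O3, O6 and C7. S9 carries a methyl group and a trifluoromethyl group. On the other side, O3 holds H3 and is bound to O1, O1 sits on C7, and C7 also carries O6 and a ring with two fluorines. As drawn, S9-O3 and H3-O6 form, O3-H3 and O3-O1 break.

The forecaster judged the trifluoromethyl group on S9 to make the sulfur a poor nucleophile. It thought that group should weigh heavier than the two ring fluorines in setting the barrier. The forecaster inferred a definite figure for the barrier from the complex. It reasoned that a poor nucleophile should push the transition state toward the product side. The forecaster expected O3-O1 to stretch before such a donor could engage. It expected S9-O3 to be fairly short by then. The forecaster concluded that this transition state would be late.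

What has to be known before any of this can be weighed? Is there a saddle point for the step at all? The optimised structure has a single imaginary frequency of 364i cm-1, and the path runs in one stage. What moves in that mode? S9-O3 makes up 49% of the stretching of the four forming and breaking bonds in the imaginary mode, and O3-O1 makes up 46% of the stretching of the four forming and breaking bonds in the imaginary mode.

Now the lengths, beginning with the new bond to sulfur. The path ends with S9-O3 measuring 1.52 Å at the product end of the path, and the saddle point has S9-O3 measuring 2.05 Å at the transition state. The forecast of 1.95 Å for S9-O3 came out 0.10 Å too short, which counts as a hit.

The peroxide link starts from O3-O1 measuring 1.42 Å at the reactant end of the path, and the saddle point has O3-O1 measuring 1.88 Å at the transition state. The forecast of 2.00 Å for O3-O1 came out 0.12 Å too long, which counts as a hit.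

Lengths alone leave open how far each bond has come, and that needs a common measure. For what comes next, bond orders are Wiberg bond orders in the IAO basis and charges are IAO charges, at B3LYP-D3(BJ)/def2-SVP. The calculation has a bond order of 0.50 for S9-O3 at the transition state and a bond order of 0.46 for O3-O1. On the scale of the whole path, S9-O3 has covered 42% of the way to its product bond order, and O3-O1 has covered 53% of the way to its product bond order. What of the proton? O3-H3 has covered 13% of the way to its product bond order, and H3-O6 has covered 20% of the way to its product bond order. The four forming and breaking bonds have made 32% of their change in bond order on average. The blind forecast that the transition state would be late does not hold: this is an early transition state.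

How much charge has moved by then? Partner A has given up 0.48 e of charge at the transition state, and partner B has taken up 0.48 e of charge at the transition state. At the sulfur the computed values are S9 with a charge of 0.13 e at the reactant end of the path and S9 with a charge of 0.46 e at the transition state. Which orbital pairing is the closer one? The gap from the HOMO of partner B to the LUMO of partner A at B3LYP-D3(BJ)/def2-SVP, 7.9 eV, is larger than the gap from the HOMO of partner A to the LUMO of partner B at B3LYP-D3(BJ)/def2-SVP, 4.8 eV.

That leaves the energy, and a sceptic wants its terms named. The level is ωB97M-V/def2-TZVP//B3LYP-D3(BJ)/def2-SVP in the gas phase and the energies are given in electronic energy, unless something else is named; a barrier is counted from the complex of the two partners. What does it cost to bring each partner into its saddle-point shape? The electronic distortion energy of partner A at B3LYP-D3(BJ)/def2-SVP in the gas phase, 1.1 kcal/mol, is smaller than that of partner B, 31.0 kcal/mol. Against that stands an electronic interaction energy of -21.5 kcal/mol between the two distorted partners at the transition state at B3LYP-D3(BJ)/def2-SVP in the gas phase. The 1.1 kcal/mol of electronic energy to distort partner A, the 31.0 kcal/mol of electronic energy to distort partner B and the electronic interaction energy of -21.5 kcal/mol between them add up to the barrier of 10.6 kcal/mol in electronic energy above the separated molecules at B3LYP-D3(BJ)/def2-SVP in the gas phase. Over the whole step the calculation has a reaction energy of -45.5 kcal/mol in electronic energy between the minima at the two ends of the path at ωB97M-V/def2-TZVP//B3LYP-D3(BJ)/def2-SVP in the gas phase.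

One question remains, the height of the climb itself. The path demands a 24.6 kcal/mol barrier in electronic energy above the complex of the two partners at ωB97M-V/def2-TZVP//B3LYP-D3(BJ)/def2-SVP in the gas phase. The blind forecast of 23.0 kcal/mol for the barrier in electronic energy above the complex of the two partners at ωB97M-V/def2-TZVP//B3LYP-D3(BJ)/def2-SVP in the gas phase came out 1.6 kcal/mol too low, which counts as a hit.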